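Which bonds have to be made and broken in `O=C1CC[N+:3](=[CH2:2])[N-:5]1.CC(C)[C:8]#[CH:9]>>CC(C)[C:8]1=[CH:9][CH2:2][N:3]2CCC(=O)[N:5]21`? The step drawn here, read from left to right, is a 1,3-dipolar cycloaddition of an azomethine imine to an alkyne. Two bonds have to be made, C2-C9 and N5-C8, and none has to be broken. The azomethine imine is a five-membered ring of a carbonyl carbon, two methylene carbons and the nitrogens N3 and N5. N3 carries the formal positive charge and an exocyclic double bond to the methylene carbon C2. N5 carries the formal negative charge and stands between N3 and the carbonyl carbon. The alkyne has a triple bond between C8 and C9; C9 bears one hydrogen, and C8 bears an isopropyl group. In the product, C2-N3 drops to a single bond, and C8-C9 is a double bond. The product is drawn with neither formal charge, and its new five-membered ring, made up of C2, C9, C8, N5 and N3, shares both nitrogens with the original ring. Each barrier stands above the separated molecules; one level serves throughout, B3LYP-D3(BJ)/def2-SVP, and the energies are electronic; a solvent model enters by single points alone, on the geometries optimised in the gas phase. This step's barrier is 2.7 kcal/mol in the gas phase and 8.4 kcal/mol in a conductor-like polarizable continuum model of acetonitrile; that makes a shift of +5.7 kcal/mol. Across the 187 steps counted in this class, the shift of the barrier has +3.1 kcal/mol as its median and +1.7 kcal/mol to +5.7 kcal/mol as the span of eight in ten; this step, itself counted, lies at the upper edge of that span. When a further step of the class is taken up, the class's rule gives that step's barrier in the conductor-like model of acetonitrile as the one in the gas phase plus 3.1 kcal/mol, in most cases within 2.6 kcal/mol, the farthest that the span runs from its median; no error of a continuum model is in that margin, only the spread of the shift; with 2.6 kcal/mol of margin on 3.1 kcal/mol, eight cases of ten share the sign of the shift, while its size runs from +1.7 kcal/mol to +5.7 kcal/mol. With this step's own numbers the rule reads 2.7 kcal/mol plus 3.1 kcal/mol, or 5.8 kcal/mol; in the conductor-like model of acetonitrile the calculation finds 8.4 kcal/mol, a distance of 2.6 kcal/mol, inside the margin; the barrier in the gas phase, left as it is, lies 5.7 kcal/mol from the value computed in the conductor-like model of acetonitrile.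

How often such an estimate holds was counted on some computed cases of the class; for further cases it may hold less often.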